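Student: When `C=C/C=C/C` meets `O=CCC1OCCO1`, in which ways can the two join, and how do those routes compare?

Tutor: Let us begin with what every route has in common, and go slowly. Here is one of them as a labelled reaction: `C/[CH:6]=[CH:3]/[CH:9]=[CH2:5].C1COC(C[CH:4]=[O:7])O1>>C[C@@H:6]1[CH:3]=[CH:9][CH2:5][O:7][C@@H:4]1CC1OCCO1`. Read the diene along its chain. C6 carries the methyl group, C3 and C9 stand in the middle, and C5 is the methylene end. The aldehyde brings its carbonyl carbon C4 and its oxygen O7, and the side chain with the five-membered ring stays on C4 as a spectator. Whatever the route, both ends of the diene attach to the carbonyl, and the reacting atoms form a ring of six atoms at the transition state. Two new bonds form. C3-C9 rises to a double bond, and C6-C3 and C9-C5 each drop to a single bond. C4-O7 drops to a single bond as well.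

Now the fork. It lies in which diene end takes which aldehyde atom. On the ortho paths, C6-C4 and C5-O7 form. On the meta paths, C5-C4 and C6-O7 form. Each pairing then comes under two names, endo and exo, and that gives four paths. The endo ortho path leads to `C[C@@H]1C=CCO[C@@H]1CC1OCCO1`, the exo meta path to `C[C@@H]1C=CC[C@@H](CC2OCCO2)O1`, the endo meta path to `C[C@@H]1C=CC[C@H](CC2OCCO2)O1` and the exo ortho path to `C[C@H]1C=CCO[C@@H]1CC1OCCO1`. The two products of one pairing are stereoisomers of each other.

That leaves three open questions for us. How far have the two new bonds come at each transition state? How high is each barrier, counted from the same pair of molecules? And what happens at the far end of each path?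

Take the bonds in turn. How far a bond has come goes by its bond order, and the bond orders are of Wiberg's kind, in the IAO basis, at B3LYP-D3(BJ)/def2-SVP. The optimised structure on our drawn route has 2.06 Å for C6-C4 and 2.00 Å for C5-O7 at the transition state of the endo ortho path. C6-C4 has made 47% of its change in bond order, and C5-O7 has made 38% of its change in bond order. The next structure has 2.05 Å for C5-C4 and 2.06 Å for C6-O7 at the transition state of the exo meta path. C5-C4 has made 47% of its change in bond order, and C6-O7 has made 34% of its change in bond order. Then there is 2.01 Å for C5-C4 and 2.08 Å for C6-O7 at the transition state of the endo meta path. C5-C4 has made 49% of its change in bond order, and C6-O7 has made 33% of its change in bond order. The remaining structure has 2.09 Å for C6-C4 and 1.98 Å for C5-O7 at the transition state of the exo ortho path. C6-C4 has made 46% of its change in bond order, and C5-O7 has made 40% of its change in bond order. As for the position along the path, the transition state is central in all four paths.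

Now the heights. Before any number, one convention: unless the sentence names something else, read every energy as electronic energy at ωB97M-V/def2-TZVP on geometries from B3LYP-D3(BJ)/def2-SVP in the gas phase and every barrier as measured from the separated molecules. In the calculation, in rising order of the barrier in electronic energy above the separated molecules at ωB97M-V/def2-TZVP//B3LYP-D3(BJ)/def2-SVP in the gas phase: the endo meta path, 22.1 kcal/mol; the exo meta path, 24.0 kcal/mol; the endo ortho path, 25.6 kcal/mol, and the exo ortho path, 26.4 kcal/mol, about the same. Within the meta pairing, the endo meta path is favoured over the exo meta path, of the paths computed. In numbers, the barrier in electronic energy above the separated molecules at ωB97M-V/def2-TZVP//B3LYP-D3(BJ)/def2-SVP in the gas phase of the endo meta path lies 1.9 kcal/mol below that of the exo meta path. Across the fork, for the two endo paths, the barrier in electronic energy above the separated molecules at ωB97M-V/def2-TZVP//B3LYP-D3(BJ)/def2-SVP in the gas phase of the endo meta path lies 3.5 kcal/mol below that of the endo ortho path. The four paths together span a range of 4.3 kcal/mol between the lowest and the highest value of the barrier in electronic energy above the separated molecules at ωB97M-V/def2-TZVP//B3LYP-D3(BJ)/def2-SVP in the gas phase in the series.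

Beyond the saddle points stand the four products, and in rising order of the reaction energy in electronic energy between the separate, relaxed molecules of the two sides at ωB97M-V/def2-TZVP//B3LYP-D3(BJ)/def2-SVP in the gas phase: the endo meta path, -29.9 kcal/mol; the exo meta path, -28.8 kcal/mol; the endo ortho path, -26.8 kcal/mol; the exo ortho path, -25.4 kcal/mol.

Does the reaction energy go along with the barrier here?

Among the four paths, in every pair that differs in both, the lower barrier in electronic energy above the separated molecules at ωB97M-V/def2-TZVP//B3LYP-D3(BJ)/def2-SVP in the gas phase goes with the lower reaction energy between the separate, relaxed molecules of the two sides.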